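Which groups sit on the reacting atoms of `C[C:5](=[CH2:6])[C:2](F)=[CH2:1].Fc1ccc(C[CH:7]=[O:3])cc1>>C[C:5]1=[C:2](F)[CH2:1][O:3][C@@H:7](Cc2ccc(F)cc2)[CH2:6]1`? The chain C1, C2, C5, C6 carries a methylene end at each terminus, a fluorine on C2 and a methyl group on C5. The aldehyde carbon C7 bears a hydrogen and a benzyl arm with a fluorine on its ring, and O3 is the carbonyl oxygen.

Which bonds change? Two bonds form, C6-C7 and C1-O3, and they close a six-membered ring. C5-C2 rises to a double bond; C6-C5, C2-C1 and C7-O3 each drop to a single bond. As drawn, from left to right, this step is a hetero-Diels-Alder reaction of a diene with a heterodienophile.

How high should the barrier be? The forecaster reasoned that the benzyl arm would leave the carbonyl only a modest partner. It judged that the methyl group and the fluorine would roughly cancel, and that the diene would stay an ordinary one.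

How much energy should the ring closure release? The forecaster reasoned that losing the strong carbonyl pi bond would keep the release well below that of an all-carbon ring closure.

What does the calculation say of the climb? The setting, unless another is named: electronic energy, ωB97M-V/def2-TZVP//B3LYP-D3(BJ)/def2-SVP, the gas phase, with a barrier measured from the separated molecules. The saddle point stands at a barrier of 26.5 kcal/mol above the separated molecules, in electronic energy at ωB97M-V/def2-TZVP//B3LYP-D3(BJ)/def2-SVP in the gas phase. The blind forecast of 27.0 kcal/mol for the barrier in electronic energy above the separated molecules at ωB97M-V/def2-TZVP//B3LYP-D3(BJ)/def2-SVP in the gas phase proved 0.5 kcal/mol too high, which counts as a hit.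

What does each kind of energy make of that climb? Zero-point energy brings a barrier of 28.0 kcal/mol above the separated molecules, in electronic energy with zero-point energy at ωB97M-V/def2-TZVP//B3LYP-D3(BJ)/def2-SVP in the gas phase. Enthalpy gives a barrier of 27.3 kcal/mol above the separated molecules, in enthalpy at ωB97M-V/def2-TZVP//B3LYP-D3(BJ)/def2-SVP in the gas phase. The harmonic free energy gives a barrier of 41.6 kcal/mol above the separated molecules, in free energy (harmonic, 1 atm) at ωB97M-V/def2-TZVP//B3LYP-D3(BJ)/def2-SVP in the gas phase. The low modes after Grimme give a barrier of 42.2 kcal/mol above the separated molecules, in free energy (low modes after Grimme, 1 atm) at ωB97M-V/def2-TZVP//B3LYP-D3(BJ)/def2-SVP in the gas phase.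

What does the standard state change? The standard state of a free energy says how each molecule is counted, and a dissolved species is counted by its concentration in moles per litre. The harmonic treatment on that footing yields a barrier of 39.7 kcal/mol above the separated molecules, in free energy (harmonic, 1 M) at ωB97M-V/def2-TZVP//B3LYP-D3(BJ)/def2-SVP in the gas phase. The treatment after Grimme on that footing yields a barrier of 40.3 kcal/mol above the separated molecules, in free energy (low modes after Grimme, 1 M) at ωB97M-V/def2-TZVP//B3LYP-D3(BJ)/def2-SVP in the gas phase.

From where is the climb counted? The complex of the two partners offers a second zero, and from it the saddle point lies at a barrier of 29.1 kcal/mol above the complex of the two partners, in electronic energy at ωB97M-V/def2-TZVP//B3LYP-D3(BJ)/def2-SVP in the gas phase. How far apart do the two zeros lie? Counted from the complex of the two partners the barrier in electronic energy at B3LYP-D3(BJ)/def2-SVP in the gas phase is 4.7 kcal/mol higher than counted from the separated molecules. Keep basis-set superposition in mind: with a double-zeta basis, partners that sit close use each other's basis functions, so the complex and the saddle point both come out a few kcal/mol too low relative to the separated molecules.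

Where does the step lead? The path ends with a reaction energy that comes to -25.0 kcal/mol between the minima at the two ends of the path, in electronic energy at ωB97M-V/def2-TZVP//B3LYP-D3(BJ)/def2-SVP in the gas phase. Its geometry level has a reaction energy that comes to -23.6 kcal/mol between the minima at the two ends of the path, in electronic energy at B3LYP-D3(BJ)/def2-SVP in the gas phase. The separated molecules have a reaction energy that comes to -27.6 kcal/mol between the separate, relaxed molecules of the two sides, in electronic energy at ωB97M-V/def2-TZVP//B3LYP-D3(BJ)/def2-SVP in the gas phase. The blind forecast of -17.0 kcal/mol for the reaction energy in electronic energy between the separate, relaxed molecules of the two sides at ωB97M-V/def2-TZVP//B3LYP-D3(BJ)/def2-SVP in the gas phase proved 10.6 kcal/mol too high.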